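In `C/[N+:1]([CH2-:5])=[CH:6]/c1ccc([N+](=O)[O-])cc1.Cl[C:3]#[CH:7]>>C[N:1]1[CH2:5][C:3](Cl)=[CH:7][C@H:6]1c1ccc([N+](=O)[O-])cc1`, the bonds to be made are C6-C7 and C5-C3, and no bond is drawn as broken. The step drawn here, read from left to right, is a 1,3-dipolar cycloaddition of an azomethine ylide to an alkyne.

Take nothing on trust; read the atoms one by one. In the first reactant N1 carries a methyl group and the formal positive charge, and it is bonded to both C5 and C6. C5 is a methylene end with the formal negative charge. C6 carries one hydrogen and a para-nitrophenyl group. In the second reactant C3 holds the chlorine, C7 holds the hydrogen, and C7-C3 is drawn as a triple bond. In the product C7-C3 is drawn as a double bond, with the chlorine still on C3 and the hydrogen still on C7, and N1-C6 has gone from a double bond to a single bond. C5 ends up bonded to C3, the carbon with the chlorine, and C6 to C7, the carbon with the hydrogen. The product holds a five-membered ring with one nitrogen atom. The methyl group stays on N1 and the para-nitrophenyl group stays on C6.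

Everything so far comes from the drawing; energies and distances have to come from the calculation. For all of them, the setting, unless another is named: electronic energy, B3LYP-D3(BJ)/def2-SVP, the gas phase, with a barrier measured from the complex of the two partners. Bond orders are Wiberg bond orders in the IAO basis.

Start with the reactant side of the path: what separates C6 from C7, and C5 from C3? 2% into the stretch of the path in which the bonds change, the electronic energy at B3LYP-D3(BJ)/def2-SVP in the gas phase stands at 3.5 kcal/mol above the complex of the two partners; C6-C7 is 2.79 Å long (bond order 0.05), C5-C3 is 2.76 Å long (0.06).

Where, for the four atoms C3, C5, C6 and C7, is the transition state to be found? The transition state lies at 25% of the stretch of the path in which the bonds change. How high does it stand? The calculation finds a barrier of 6.5 kcal/mol at B3LYP-D3(BJ)/def2-SVP in the gas phase, in electronic energy, above the complex of the two partners. Beside it stands a barrier of 6.7 kcal/mol at ωB97M-V/def2-TZVP//B3LYP-D3(BJ)/def2-SVP in the gas phase, in electronic energy, above the complex of the two partners.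

How far have C5-C3 and C6-C7 come, taken as a pair, at that point? At the transition state the two forming bonds stand, on average, at 20% of their change in bond order; under 40% counts as early and over 60% as late, so it is early; the per cent of the stretch measures something else, the place on the way. The path runs in one stage.

What do C6-C7 and C5-C3 look like past the transition state, then? 77% into the stretch of the path in which the bonds change, the electronic energy at B3LYP-D3(BJ)/def2-SVP in the gas phase stands at 38.8 kcal/mol below the complex of the two partners; C6-C7 is 2.06 Å long (bond order 0.70), C5-C3 is 1.59 Å long (0.94). From the point at 77% of that stretch the energy has 40.2 kcal/mol yet to fall to the minimum at the product end of the path. The calculation gives a reaction energy of -79.0 kcal/mol at B3LYP-D3(BJ)/def2-SVP in the gas phase, in electronic energy, between the minima at the two ends of the path.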